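Start with the groups that sit at the reacting atoms in `[H]/N=C\[C:9]([O:2][CH:1]=O)=[CH:3]/C>>[H]/N=C\[C:9](=[O:2])[CH:3](C)[CH:1]=O`: C9 bears an imine group, C3 bears a methyl group and one hydrogen, and O2 bears a formyl group whose carbon is C1. A carbon-carbon bond forms, a carbon-oxygen bond breaks, a carbon-oxygen single bond becomes a double bond and a carbon-carbon double bond becomes a single bond: this step and the other members of its class, steps that start from one molecule, taken from a public data set and computed anew, share this pattern of bonds. Membership goes by the changing bonds and by which of them share an atom, not by what else the molecule bears; the largest member has 10 non-hydrogen atoms. What kind of molecule is the reactant? It is a formate ester of an enol: O2 is the ester oxygen, joined to C1 on one side and on the other to C9, and C9 is one end of the carbon-carbon double bond whose other end is C3. Which bonds change, and between which atoms? C3-C1 forms and C1-O2 breaks. C9-O2 rises to a double bond, and C3-C9 drops to a single bond. Where do the reacting atoms meet? At the saddle point, C1, O2, C9 and C3 form a ring of four atoms. And what is new in the product, `[H]/N=C\[C:9](=[O:2])[CH:3](C)[CH:1]=O`? C9 is now a ketone carbon with O2 as its carbonyl oxygen, and C3 is a saturated carbon that bears the formyl group beside its methyl group and its hydrogen. Barriers from the minimum at the reactant end of the path, in electronic energy, in the gas phase, on geometries optimised at B3LYP-D3(BJ)/def2-SVP. The barrier of this step: 48.2 kcal/mol at M06-2X/def2-TZVP; 45.4 kcal/mol at ωB97M-V/def2-TZVP; the move, -2.8 kcal/mol. The class's own record, 82 steps computed alike: a median move of -3.0 kcal/mol, eight of ten from -3.8 kcal/mol to -1.1 kcal/mol: this step lies inside that span. The barrier at ωB97M-V/def2-TZVP of a next step computed alike is estimated by its barrier at M06-2X/def2-TZVP with the class's median added, give or take 1.9 kcal/mol: in the class itself that held for eight of ten or more of the steps. Taken as it is, this step's barrier at M06-2X/def2-TZVP misses the one at ωB97M-V/def2-TZVP by 2.8 kcal/mol; adding the median gives 45.2 kcal/mol and leaves 0.2 kcal/mol: within the allowance. This step is one of the 82 steps counted.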